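Take the drawing as it stands: `Clc1ccc([N+:7]([CH-:5][CH:8]=[CH2:1])=[CH2:9])cc1>>Clc1ccc([N:7]2[CH:5]=[CH:8][CH2:1][CH2:9]2)cc1`. You see N7 carrying three things: a phenyl ring with chlorine para to it, a methylene end, C9, held by a double bond, and C5, the carbon with the formal negative charge. N7 itself carries the formal positive charge. What sits on C5? A vinyl group, C8 and its methylene end C1. So the two carbons at the ends of this chain, C9 and C1, each bear two hydrogens and no substituent, and the aryl ring stands on the nitrogen next to C9.

As drawn, from left to right, this step is a 1,5-electrocyclisation of a C-vinyl azomethine ylide.

What must happen? Look at the product, `Clc1ccc([N:7]2[CH:5]=[CH:8][CH2:1][CH2:9]2)cc1`: its ring has five atoms. C9-C1 forms, and as drawn nothing breaks. N7-C9 drops to a single bond, C8-C1 drops to a single bond, and C5-C8 rises to a double bond. So you have three questions. How far has the new bond come at the transition state, how far have its neighbours moved, and how high is the climb?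

Bond orders are Wiberg bond orders in the IAO basis and charges are IAO charges, at B3LYP-D3(BJ)/def2-SVP. The optimised structure has C9-C1 at 2.49 Å at the transition state, and the closed ring has C9-C1 at 1.55 Å at the product end of the path. What about the bond order? The calculation has a bond order of 0.44 for C9-C1 at the transition state, and C9-C1 has covered 31% of the way to its product bond order. The three neighbouring bonds show a bond order of 1.50 for C5-C8, a bond order of 1.46 for C8-C1 and a bond order of 1.26 for N7-C9. Where does that put the saddle point on the path? The saddle point is early, and the path runs in one stage.

Now the height. Energies are given in electronic energy at ωB97M-V/def2-TZVP//B3LYP-D3(BJ)/def2-SVP in the gas phase, unless something else is named, and a barrier is counted from the reactant at its lowest located minimum. The calculation puts the step at a barrier in electronic energy above the reactant at its lowest located minimum at ωB97M-V/def2-TZVP//B3LYP-D3(BJ)/def2-SVP in the gas phase that comes to 7.3 kcal/mol. And where does it end? The step ends with a reaction energy of -49.1 kcal/mol in electronic energy between the separate, relaxed molecules of the two sides at ωB97M-V/def2-TZVP//B3LYP-D3(BJ)/def2-SVP in the gas phase.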